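Let us start with what stands on the board, `CO[C:8](=[CH2:6])[O:2][CH2:9][C:1](C(F)(F)C(F)(F)F)=[CH2:7]`. C8 carries a methoxy group, the methylene C6 and the oxygen O2. O2 is tied to the methylene C9, and C9 to C1. C1 bears the pentafluoroethyl group and the methylene C7. In the product `CO[C:8]([CH2:6][CH2:7][C:1](C(F)(F)C(F)(F)F)=[CH2:9])=[O:2]` the atoms are joined differently. C6-C7 forms and O2-C9 breaks. C8-O2 rises to a double bond, and C9-C1 rises to a double bond. C6-C8 drops to a single bond, and C1-C7 drops to a single bond. The six reacting atoms form a ring at the transition state, and its shape is a boat.

Before any number, we retell what a forecaster made of the drawing alone. The forecaster reasoned that the methoxy group on C8 would feed electron density toward C6 and steady positive charge growing at C8, which should ease the climb against a plain allyl vinyl ether. It thought that the pentafluoroethyl group on C1 would add a small cost. The forecaster argued that a boat should cost extra over a chair, so the boat was expected to lie above the chair estimate. For the reaction energy, the forecaster reasoned that the exchange of bonds should release energy, and that the new ester carbonyl would make the release greater than in a simple ether-to-ketone case.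

Now we need an energy, and we fix our convention once: what follows is electronic energy at ωB97M-V/def2-TZVP on geometries from B3LYP-D3(BJ)/def2-SVP in the gas phase wherever nothing else is named, with each barrier counted from the reactant at its lowest located minimum. For this saddle point we write down a barrier in electronic energy above the reactant at its lowest located minimum at ωB97M-V/def2-TZVP//B3LYP-D3(BJ)/def2-SVP in the gas phase that comes to 26.0 kcal/mol. Concerning the height of the climb, the blind forecast of 30.0 kcal/mol for the barrier in electronic energy above the reactant at its lowest located minimum at ωB97M-V/def2-TZVP//B3LYP-D3(BJ)/def2-SVP in the gas phase lies 4.0 kcal/mol over the calculated value. For the two ends of the step the calculation finds a -36.5 kcal/mol reaction energy in electronic energy between the separate, relaxed molecules of the two sides at ωB97M-V/def2-TZVP//B3LYP-D3(BJ)/def2-SVP in the gas phase. The blind forecast of -22.0 kcal/mol for the reaction energy in electronic energy between the separate, relaxed molecules of the two sides at ωB97M-V/def2-TZVP//B3LYP-D3(BJ)/def2-SVP in the gas phase lies 14.5 kcal/mol over the calculated value.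

The same saddle point can carry other numbers. Keeping the structures and changing the level, on the geometries optimised at B3LYP-D3(BJ)/def2-SVP, the saddle point's and those of the minima on both sides, the barrier in electronic energy above the reactant at its lowest located minimum in the gas phase comes to 21.4 kcal/mol at B3LYP-D3(BJ)/def2-SVP, 25.3 kcal/mol at ωB97X-D/6-311+G(d,p), 26.1 kcal/mol at ωB97X-D/def2-TZVP and 26.0 kcal/mol at ωB97M-V/def2-TZVP. Counted as a shift, set against B3LYP-D3(BJ)/def2-SVP, ωB97X-D/6-311+G(d,p)//B3LYP-D3(BJ)/def2-SVP raises the barrier, counted from the reactant at its lowest located minimum, by 4.0 kcal/mol, both in electronic energy in the gas phase. With the other basis, set against B3LYP-D3(BJ)/def2-SVP, ωB97X-D/def2-TZVP//B3LYP-D3(BJ)/def2-SVP raises the barrier, counted from the reactant at its lowest located minimum, by 4.7 kcal/mol, both in electronic energy in the gas phase. The medium comes at the end of our round. For toluene, going from the gas phase to the SMD (solvation model based on density) continuum model of toluene at B3LYP-D3(BJ)/def2-SVP, in electronic energy, moves the barrier, counted from the reactant at its lowest located minimum, by 0.6 kcal/mol, which counts as about the same. For acetonitrile, going from the gas phase to the SMD (solvation model based on density) continuum model of acetonitrile at B3LYP-D3(BJ)/def2-SVP, in electronic energy, moves the barrier, counted from the reactant at its lowest located minimum, by 0.9 kcal/mol, which counts as about the same.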